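`Clc1ccc(/[CH:7]=[S+:4]/[O-:5])cc1.FC(F)(F)[C:2]#[CH:3]`

The one change between the two reactions is the group on C7: a 4-chlorophenyl group in one member, an isopropyl group in the other. The 4-chlorophenyl member is drawn as `Clc1ccc(/[CH:7]=[S+:4]/[O-:5])cc1.FC(F)(F)[C:2]#[CH:3]>>FC(F)(F)[C:2]1=[CH:3][O:5][S:4][C@@H:7]1c1ccc(Cl)cc1`, and the isopropyl member as `CC(C)/[CH:7]=[S+:4]/[O-:5].FC(F)(F)[C:2]#[CH:3]>>CC(C)[C@H:7]1[S:4][O:5][CH:3]=[C:2]1C(F)(F)F`. The partner `C#CC(F)(F)F` is the same in both, and so is the unit of C7, S4 and O5 that meets it.

Where does the varied group sit relative to the reacting atoms? It stands directly on C7, an atom that gains a bond. In the drawn product, C7-C2 forms at one end of the partner and O5-C3 forms at the other. The new ring holds five atoms: C2, C3, O5, S4 and C7. C7-S4 drops to a single bond. The trifluoromethyl group stays on C2.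

Three questions are open. How high is the barrier in each member? How far have the two new bonds come at each transition state? Where does each step end?

The barrier comes next. For the energies, the level is ωB97M-V/def2-TZVP//B3LYP-D3(BJ)/def2-SVP in the gas phase and the energies are given in electronic energy, unless something else is named; a barrier is counted from the separated molecules. In the calculation, from the isopropyl member to the 4-chlorophenyl member the barrier in electronic energy above the separated molecules at ωB97M-V/def2-TZVP//B3LYP-D3(BJ)/def2-SVP in the gas phase goes down by 1.8 kcal/mol, from 16.2 kcal/mol to 14.4 kcal/mol.

Now the transition states. The varied group stands on C7. The next bond to ask about is the one at that atom, C7-C2, and beside it O5-C3, the other new bond of the ring. For the progress of these bonds, bond orders are Wiberg bond orders in the IAO basis, at B3LYP-D3(BJ)/def2-SVP. Which of the two has come further in each member? At the transition state of the 4-chlorophenyl member, O5-C3 and C7-C2 are about equally far along, and at the transition state of the isopropyl member, O5-C3 and C7-C2 are about equally far along.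

How do the two saddle points compare, bond by bond? The two members are about the same in the C7-C2 distance, the O5-C3 distance, the share of its change in bond order that C7-C2 has made and the share of its change in bond order that O5-C3 has made, all at the transition state.

Where on the path does this point lie? In the optimised structures, the transition state is early in both members.

Where does each step end? Both members arrive at a five-membered ring with C2 and C3 joined by a double bond as drawn. For the energy of that ring closure, the reaction energy in electronic energy between the separate, relaxed molecules of the two sides at ωB97M-V/def2-TZVP//B3LYP-D3(BJ)/def2-SVP in the gas phase for the isopropyl member, -61.2 kcal/mol, is lower than that for the 4-chlorophenyl member, -59.5 kcal/mol.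

One comparison of the barriers remains in the calculation: the barrier in electronic energy above the separated molecules at B3LYP-D3(BJ)/def2-SVP in the gas phase for the isopropyl member, 5.0 kcal/mol, and that for the 4-chlorophenyl member, 4.4 kcal/mol, are about the same.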